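In `C/[CH:3]=[CH:7]/[CH-:9][N+:4]#[C:5]c1ccccc1Cl>>C[C@@H:3]1[CH:7]=[CH:9][N:4]=[C:5]1c1ccccc1Cl`, one new bond has to be made, C5-C3, and no bond is drawn as breaking. Along the chain, C7-C3 drops to a single bond and C9-C7 rises to a double bond, while C5-N4, drawn triple on the left, is drawn double on the right. The step drawn here, read from left to right, is a 1,5-electrocyclisation of a C-vinyl nitrile ylide. C3 bears the methyl group and C5 bears the chlorophenyl ring, so the new bond joins the two substituted ends of the chain. The product `C[C@@H]1C=CN=C1c1ccccc1Cl` holds a five-membered ring with one nitrogen in it, and the formal charges of the reactant `C/C=C/[CH-][N+]#Cc1ccccc1Cl` are gone. How high is the saddle point on the way to that ring? From which point is its height counted? And how far does the number move when the structures stay untouched and only the method of computing the energy changes?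

For the energies, here the level is ωB97M-V/def2-TZVP//B3LYP-D3(BJ)/def2-SVP in the gas phase, energies are told in electronic energy and a barrier is measured from the reactant at its lowest located minimum, save where something else is named. On that convention the ring closure comes with a barrier of 9.2 kcal/mol in electronic energy above the reactant at its lowest located minimum at ωB97M-V/def2-TZVP//B3LYP-D3(BJ)/def2-SVP in the gas phase. A second starting point is the minimum at the reactant end of the path. The ring closure also has a barrier of 9.2 kcal/mol in electronic energy above the minimum at the reactant end of the path at ωB97M-V/def2-TZVP//B3LYP-D3(BJ)/def2-SVP in the gas phase.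

The level of theory comes next. Level after level on the same structures (the saddle point and the minima on both sides, from B3LYP-D3(BJ)/def2-SVP), the barrier in electronic energy above the reactant at its lowest located minimum in the gas phase reads 12.7 kcal/mol at B3LYP-D3(BJ)/def2-SVP, 12.6 kcal/mol at M06-2X/def2-TZVP, 11.8 kcal/mol at PBE0-D3(BJ)/def2-SVP, 12.2 kcal/mol at ωB97X-D/def2-SVP and 9.2 kcal/mol at ωB97M-V/def2-TZVP. How far does each value stand from the one at the level of the geometry? In the first comparison, set against B3LYP-D3(BJ)/def2-SVP, M06-2X/def2-TZVP//B3LYP-D3(BJ)/def2-SVP moves the barrier, counted from the reactant at its lowest located minimum, by 0.1 kcal/mol: the two values count as about the same; both barriers are in electronic energy in the gas phase. In the second, set against B3LYP-D3(BJ)/def2-SVP, PBE0-D3(BJ)/def2-SVP//B3LYP-D3(BJ)/def2-SVP moves the barrier, counted from the reactant at its lowest located minimum, by 0.9 kcal/mol: the two values count as about the same; both barriers are in electronic energy in the gas phase. In the third, set against B3LYP-D3(BJ)/def2-SVP, ωB97X-D/def2-SVP//B3LYP-D3(BJ)/def2-SVP moves the barrier, counted from the reactant at its lowest located minimum, by 0.5 kcal/mol: the two values count as about the same; both barriers are in electronic energy in the gas phase.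

Where does the step lead? The step has a reaction energy that comes to -38.7 kcal/mol in electronic energy between the minima at the two ends of the path at B3LYP-D3(BJ)/def2-SVP in the gas phase. The step shows a reaction energy that comes to -48.2 kcal/mol in electronic energy between the minima at the two ends of the path at ωB97M-V/def2-TZVP//B3LYP-D3(BJ)/def2-SVP in the gas phase.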